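`CC(C)C[C:5]1=[CH:7][CH:2]=[CH:8][CH2:4][S:6]1`

Which bonds between S6, C4, C5, C7, C2 and C8 have to be made and broken in `CC(C)C[C:5]1=[CH:7][CH:2]=[CH:8][CH2:4][S:6]1>>CC(C)C[C:5](/[CH:7]=[CH:2]\[CH:8]=[CH2:4])=[S:6]`?

As drawn, from left to right, this step is a six-electron ring opening of a 2H-thiopyran, in which the bond from sulfur to the saturated ring carbon breaks, to an open-chain thiocarbonyl compound with a cis middle double bond.

S6-C4 is the bond that breaks, and the drawing shows no new link between atoms that were apart. The reactant is a six-membered ring of five carbons and one sulfur. S6 bears two ring bonds and nothing else, one to C4 and one to C5. C4 is the saturated ring carbon, a methylene group with two hydrogens, bonded to C8. C5 carries the isobutyl group and is the one ring carbon with no hydrogen. C5 is double-bonded to C7, C7 is singly bonded to C2, and C2 is double-bonded to C8, with one hydrogen each on C7, C2 and C8. Along the chain, S6-C5 rises to a double bond, C4-C8 rises to a double bond, C2-C7 rises to a double bond, C8-C2 drops to a single bond and C7-C5 drops to a single bond. In the open chain, C5 carries a terminal sulfur and C4 is a methylene end.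

Gas phase, electronic energies, barriers from the reactant at its lowest located minimum; the geometries come from B3LYP-D3(BJ)/def2-SVP. The barrier of this step: 26.4 kcal/mol at B3LYP/def2-SVP; 25.9 kcal/mol at B3LYP-D3(BJ)/def2-SVP; the move, -0.5 kcal/mol. The moves of 290 steps computed alike in its class have the median +0.1 kcal/mol; between -0.1 kcal/mol and +0.5 kcal/mol fall eight of ten moves: this step lies under the lower end of that span. The class's median move is small, +0.1 kcal/mol, so it is the allowance that counts; for a next step of this class computed alike, add the class's median to its barrier at B3LYP/def2-SVP and allow 0.4 kcal/mol either way for the barrier at B3LYP-D3(BJ)/def2-SVP: of the steps counted, eight of ten or more bear that out. The bare distance between this step's two barriers is 0.5 kcal/mol; the sum with the median is 26.5 kcal/mol, 0.6 kcal/mol the distance left: outside the allowance; on this step the median added makes the miss larger, not smaller. This step is itself among the 290 steps counted.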